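`C[BH-:8](C)[N+:6](c1ccoc1)=[CH2:7]`

Notes on this step, for later use. Start with what sits where. B8 carries two methyl groups and H8, and it has the formal negative charge. N6 has the formal positive charge. It is bonded to B8, holds a furan ring through one of the ring carbons, and is double-bonded to C7, a methylene end. B8 and C7 are therefore both neighbours of N6, and H8 sits on B8.

Drawn out: `C[BH-:8](C)[N+:6](c1ccoc1)=[CH2:7]>>C[B:8](C)[N:6](c1ccoc1)[CH3:7]`

Reading across the arrow: H8-C7 forms and B8-H8 breaks. C7-N6 drops to a single bond. On the right the formal charges are gone, and C7 is a methyl group on N6. The furan ring, five-membered as drawn, stands unchanged on both sides.

As drawn, from left to right, this step is a hydride shift from boron to carbon in the Lewis adduct of a borane and an imine. The step starts from the Lewis adduct of the borane and the imine, and the B-N bond stays; the saddle point and the path are computed here for that adduct alone, in the gas phase.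

The saddle point and the minima on both sides were optimised at B3LYP-D3(BJ)/def2-SVP, and every other level below is a single point on those structures. Two things are open. How high is the barrier at each level? And what reaction energy does each level give?

Unless the sentence names something else, read every energy as electronic energy at B3LYP-D3(BJ)/def2-SVP in the gas phase and every barrier as measured from the reactant at its lowest located minimum.

Begin with the level of the optimisation, where the step has a barrier that comes to 25.6 kcal/mol in electronic energy above the reactant at its lowest located minimum at B3LYP-D3(BJ)/def2-SVP in the gas phase. The first single point brings a barrier that comes to 25.9 kcal/mol in electronic energy above the reactant at its lowest located minimum at B3LYP-D3(BJ)/6-31G(d)//B3LYP-D3(BJ)/def2-SVP in the gas phase. With another basis set on the same functional, the second single point brings a barrier that comes to 25.7 kcal/mol in electronic energy above the reactant at its lowest located minimum at B3LYP-D3(BJ)/def2-TZVP//B3LYP-D3(BJ)/def2-SVP in the gas phase. The last single point swaps both functional and basis set, and for this saddle point it yields a barrier that comes to 24.9 kcal/mol in electronic energy above the reactant at its lowest located minimum at ωB97X-D/6-311+G(d,p)//B3LYP-D3(BJ)/def2-SVP in the gas phase.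

Now the other end of the path, in the same sequence of levels. The level of the optimisation has a reaction energy that comes to -36.5 kcal/mol in electronic energy between the reactant and the product, each at its lowest located minimum at B3LYP-D3(BJ)/def2-SVP in the gas phase. The first single point brings a reaction energy that comes to -35.6 kcal/mol in electronic energy between the reactant and the product, each at its lowest located minimum at B3LYP-D3(BJ)/6-31G(d)//B3LYP-D3(BJ)/def2-SVP in the gas phase. The second brings a reaction energy that comes to -35.5 kcal/mol in electronic energy between the reactant and the product, each at its lowest located minimum at B3LYP-D3(BJ)/def2-TZVP//B3LYP-D3(BJ)/def2-SVP in the gas phase. The last yields a reaction energy that comes to -39.2 kcal/mol in electronic energy between the reactant and the product, each at its lowest located minimum at ωB97X-D/6-311+G(d,p)//B3LYP-D3(BJ)/def2-SVP in the gas phase.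

What remains for the notes is how each barrier stands against the level of the optimisation, again level by level. With B3LYP-D3(BJ)/def2-SVP as the reference, B3LYP-D3(BJ)/6-31G(d)//B3LYP-D3(BJ)/def2-SVP moves the barrier, counted from the reactant at its lowest located minimum, by no more than 0.3 kcal/mol, in electronic energy in the gas phase: the two values count as about the same. On to the second single point. With B3LYP-D3(BJ)/def2-SVP as the reference, B3LYP-D3(BJ)/def2-TZVP//B3LYP-D3(BJ)/def2-SVP moves the barrier, counted from the reactant at its lowest located minimum, by no more than 0.1 kcal/mol, in electronic energy in the gas phase: the two values count as about the same. And the last one. With B3LYP-D3(BJ)/def2-SVP as the reference, ωB97X-D/6-311+G(d,p)//B3LYP-D3(BJ)/def2-SVP moves the barrier, counted from the reactant at its lowest located minimum, by no more than 0.7 kcal/mol, in electronic energy in the gas phase: the two values count as about the same.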